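The forecaster in this case saw the two ends of one step, the bonds that change in it, the level and the medium. The step as drawn is `C[C@:8]1([CH:5]=O)[CH:2]=[CH:6][CH:7]=[C:1]1c1ccccn1>>C[C:8]1=[C:1](c2ccccn2)[CH:7]=[CH:6][C@@H:2]1[CH:5]=O`. Beyond that drawing it saw no energy, no length and no bond order of the calculation.

The drawing alone carries a good deal. The reactant holds a five-membered carbon ring with a pyridyl ring attached to it. C8 bears the methyl group and the formyl carbon C5, C1 bears the pyridyl ring, and C2 is the other ring neighbour of C8. The bond C5-C2 forms and C5-C8 breaks. C8-C1 and C6-C7 rise to double bonds, while C2-C6 and C7-C1 drop to single bonds. The methyl group stays on C8, and C2 ends up bearing the formyl group and a hydrogen.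

As drawn, from left to right, this step is a [1,5]-sigmatropic shift of an acyl group around a cyclopentadiene ring.

The forecaster reasoned that the carbonyl of the formyl group could accept electron density from the diene during the transfer of its sigma bond. The forecaster judged this migration far easier than that of a methyl group and easier even than that of a hydrogen. The forecaster pictured the formyl group bridging C8 and C2 with both partial bonds long. C5 would sit nearly symmetrically between those two ring atoms. The forming bond C5-C2 was expected to be the longer of the two by a small margin. The forecaster concluded that the transition state should be central along the path, and it guessed a figure for the barrier in free energy.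

For the energies that follow, unless the sentence names something else, read every energy as free energy (low modes after Grimme, 1 M) at M06-2X/def2-TZVP on geometries from B3LYP-D3(BJ)/def2-SVP in the gas phase and every barrier as measured from the minimum at the reactant end of the path. Between the two ends of the path the calculation places a 0.8 kcal/mol reaction energy at M06-2X/def2-TZVP//B3LYP-D3(BJ)/def2-SVP in the gas phase, in free energy (low modes after Grimme, 1 M), between the minima at the two ends of the path. The climb comes out as a 14.3 kcal/mol barrier at M06-2X/def2-TZVP//B3LYP-D3(BJ)/def2-SVP in the gas phase, in free energy (low modes after Grimme, 1 M), above the minimum at the reactant end of the path. The blind forecast of 22.0 kcal/mol for the barrier in free energy (low modes after Grimme, 1 M) above the minimum at the reactant end of the path at M06-2X/def2-TZVP//B3LYP-D3(BJ)/def2-SVP in the gas phase proved 7.7 kcal/mol too high.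

The saddle point itself has a single imaginary frequency of 460i cm-1, and the path runs in one stage. Consider the bond that breaks: the optimised reactant has C5-C8 at 1.55 Å at the reactant end of the path, and the optimised saddle point has C5-C8 at 1.88 Å at the transition state. The forecast of 2.08 Å for C5-C8 proved 0.20 Å too long. On the other side of C5, the product end carries C5-C2 at 1.53 Å at the product end of the path, and the saddle point carries C5-C2 at 1.85 Å at the transition state. The forecast of 2.15 Å for C5-C2 proved 0.30 Å too long. Set side by side, C5-C2 at the transition state, 1.85 Å, and C5-C8, 1.88 Å, are about the same.

For the electronic description of this structure, bond orders are Wiberg bond orders in the IAO basis and charges are IAO charges, at B3LYP-D3(BJ)/def2-SVP. The two bonds at the migrating carbon show a C5-C2 bond order of 0.47 at the transition state and a C5-C8 bond order of 0.43. Around the ring, the same structure has a C8-C1 bond order of 1.25 and a C6-C7 bond order of 1.47. Beside these stand a C2-C6 bond order of 1.29 and a C7-C1 bond order of 1.36. The migrating carbon carries 0.28 e on C5 at the reactant end of the path and then 0.27 e on C5 at the transition state. Its departure point carries -0.01 e on C8 at the reactant end of the path and then 0.03 e on C8 at the transition state.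

As for the motion across the saddle point, C5-C2 makes up 52% of the stretching of the two forming and breaking bonds in the imaginary mode, and C5-C8 makes up 48% of the stretching of the two forming and breaking bonds in the imaginary mode. In the computed path, along the path C5-C8 and C5-C2 change together. Measured by bond order, C5-C2 stands at 48% of its change in bond order at the transition state, and C5-C8 stands at 55% of its change in bond order. The two forming and breaking bonds have made 52% of their change in bond order on average. On the position of the saddle point along the path, the blind forecast that the transition state would be central holds: the transition state is central.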